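Start with what the drawing gives: `FC(F)(F)c1ccc(-[n:5]2[n:9][cH:4][n:3][n:2]2)cc1>>FC(F)(F)c1ccc([N-:5][N+:9]#[CH:4])cc1.[N:3]#[N:2]`. The reactant is a five-membered ring of four nitrogens and one carbon. In the ring N5 is bonded to N2 and N9, and C4, which carries the ring hydrogen, is bonded to N9 and N3. Two bonds break, C4-N3 and N5-N2. N2 and N3 leave as dinitrogen, and the open chain that remains has a triple bond between C4 and N9, with a formal positive charge on N9 and a formal negative charge on N5.

One member carries a 4-(trifluoromethyl)phenyl group on N5, with the trifluoromethyl group in the para position of the benzene ring. The other member, `CC[n:5]1[n:9][cH:4][n:3][n:2]1`, has an ethyl group on N5 and is the same in everything else. The one change sits directly on a reacting atom: N5 is an end of the breaking bond N5-N2 and carries the formal negative charge in the drawn product.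

From these structures the forecaster reasoned that the charge on N5 would be felt already at the transition state. It expected an ethyl group to give that growing negative charge nowhere to go. An aryl group should spread the charge into its ring, and the trifluoromethyl group should pull further on that density. The forecaster concluded that the 4-(trifluoromethyl)phenyl member would have the clearly lower barrier, and it guessed a definite size for the gap.

Energies are given in electronic energy at ωB97M-V/def2-TZVP//B3LYP-D3(BJ)/def2-SVP in the gas phase and a barrier is counted from the reactant at its lowest located minimum, unless something else is named. As to the order of the two members, the blind forecast that the 4-(trifluoromethyl)phenyl member would have the lower barrier holds: the barrier in electronic energy above the reactant at its lowest located minimum at ωB97M-V/def2-TZVP//B3LYP-D3(BJ)/def2-SVP in the gas phase for the ethyl member, 53.0 kcal/mol, is higher than that for the 4-(trifluoromethyl)phenyl member, 46.8 kcal/mol. The blind forecast of 4.0 kcal/mol for the gap by which the 4-(trifluoromethyl)phenyl member would lie below the other, both barriers taken in electronic energy above the reactant at its lowest located minimum at ωB97M-V/def2-TZVP//B3LYP-D3(BJ)/def2-SVP in the gas phase, came out 2.2 kcal/mol too small. Set side by side in the calculation, the barrier in electronic energy above the reactant at its lowest located minimum at ωB97M-V/def2-TZVP//B3LYP-D3(BJ)/def2-SVP in the gas phase of the ethyl member lies 6.2 kcal/mol above that of the 4-(trifluoromethyl)phenyl member.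

What do the two transition states look like? The group stands on N5. The next bond to ask about is N5-N2, and then C4-N3. By bond order is meant the Wiberg bond order in the IAO basis, at B3LYP-D3(BJ)/def2-SVP. Bond by bond, the two members are about the same in the mean share of their change in bond order that the two breaking bonds have made, the share of its change in bond order that C4-N3 has made, the share of its change in bond order that N5-N2 has made and the synchronicity, all at the transition state. As for the place of the saddle point along the path, the transition state is late in both members.

Next comes the far end of the step, the two separate molecules: the open chain and dinitrogen. The reaction energy in electronic energy between the separate, relaxed molecules of the two sides at ωB97M-V/def2-TZVP//B3LYP-D3(BJ)/def2-SVP in the gas phase for the ethyl member, 27.2 kcal/mol, is higher than that for the 4-(trifluoromethyl)phenyl member, 20.8 kcal/mol.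

A last look goes to the two barriers once more. The barrier in electronic energy above the reactant at its lowest located minimum at B3LYP-D3(BJ)/def2-SVP in the gas phase for the ethyl member, 46.1 kcal/mol, is higher than that for the 4-(trifluoromethyl)phenyl member, 39.3 kcal/mol.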